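One bond has to be made and two have to be broken in `O=[C:1]1CC=C[CH2:9][NH:6]1>>[H]/[N:6]=[CH:9]/C=C\C[CH:1]=O`: C1-H9 forms, C9-H9 and C1-N6 break, and C9-N6 rises to a double bond. A class means here the same pattern of bonds that form, break or change their order, between the same elements; its members are steps of two public data sets, computed anew.

The reactant is a neutral six-membered cyclic amide. Its ring runs from the carbonyl carbon C1 through a methylene group and a carbon-carbon double bond to the methylene carbon C9, and closes through the nitrogen N6 back to C1. C1 bears the carbonyl oxygen and is bonded to N6 and to the ring methylene group, and it carries no hydrogen. C9 bears two hydrogens, one of them H9, and is bonded to N6 and to one carbon of the ring double bond. N6 is the amide nitrogen: it bears one hydrogen and has C1 and C9 as its two carbon neighbours. The reacting atoms are therefore C1, N6, C9 and H9, and the oxygen, the ring methylene group and the carbon-carbon double bond stand beside them. H9 is the one hydrogen that changes its place, from C9 to C1, two carbons that share N6 as a neighbour. At the saddle point the reacting atoms form a ring of four atoms.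

The product is an open chain and an isomer of the reactant, also neutral. C1 is now an aldehyde carbon bearing the former H9. At the other end of the chain stands an imine group, in which C9 bears one hydrogen and N6 keeps its own. The carbon-carbon double bond between them and the methylene group is drawn cis.

Electronic energies in the gas phase, barriers from the minimum at the reactant end of the path; both levels on geometries from B3LYP-D3(BJ)/def2-SVP. 90.7 kcal/mol at M06-2X/def2-TZVP, 89.4 kcal/mol at ωB97M-V/def2-TZVP: this step's barrier moves by -1.3 kcal/mol between the two. For that change the class's median is -1.1 kcal/mol over 86 steps computed alike; eight of ten lie between -2.0 kcal/mol and -0.3 kcal/mol; this step lies inside that span. In eight of ten or more of these steps the class's median, added to the barrier at M06-2X/def2-TZVP, gave the barrier at ωB97M-V/def2-TZVP to within 0.9 kcal/mol: on a next step of the class computed alike allow for that much. This step's own sum, 89.6 kcal/mol, misses its barrier at ωB97M-V/def2-TZVP by 0.2 kcal/mol: within the allowance; taken as it is, the barrier at M06-2X/def2-TZVP misses that at ωB97M-V/def2-TZVP by 1.3 kcal/mol; this step is itself among the 86 steps counted.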